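Bonds to make and break, read off `C[CH-:4]/[NH+:3]=[CH:9]\C#N.C[CH3:5]>>C[CH:4]([NH:3][CH2:9]C#N)[CH2:5]C`: C4-C5 forms, C9-H5 forms, C5-H5 breaks. The class of this step gathers steps that start from two molecules, drawn from a public data set and recomputed alike, in each of which, as here, a carbon-carbon bond forms, a carbon-hydrogen bond forms, a carbon-hydrogen bond breaks and a carbon-nitrogen double bond becomes a single bond. Of a structure only the changing bonds, and which of them have an atom in common, decide on membership; 10 non-hydrogen atoms is the largest member's size. One molecule, `C[CH-:4]/[NH+:3]=[CH:9]\C#N`, is uncharged overall and has no ring: its backbone runs C4, N3, C9, with a formal negative charge on C4 and a formal positive charge on N3. C4 carries a methyl group and one hydrogen. N3 carries one hydrogen and stands in a double bond to C9. C9 carries one hydrogen and the cyano group. The other molecule, `C[CH3:5]`, is ethane, with no charge and no functional group: C5 carries a methyl group and three hydrogens, H5 among them. The carbon that C4 has to bond to is a saturated one, and H5 comes off that same carbon. The atom that receives H5, C9, stands at the other end of the backbone from C4, with N3 between them. The product, `C[CH:4]([NH:3][CH2:9]C#N)[CH2:5]C`, is a neutral secondary amine. New in it are an ethyl group on C4, which also bears its methyl group, its hydrogen and N3, and the former H5 on C9, which also bears its own hydrogen, the cyano group and N3. N3 bears one hydrogen and two single bonds to carbon; C5 bears a methyl group, two hydrogens and C4. The geometries come from B3LYP-D3(BJ)/def2-SVP; the barriers, electronic energies in the gas phase, count from the separated molecules. 37.7 kcal/mol at B3LYP-D3(BJ)/def2-SVP, 37.0 kcal/mol at ωB97M-V/def2-TZVP: this step's barrier moves by -0.7 kcal/mol between the two. Of its class 78 steps are computed alike: for them that move has a median of +3.1 kcal/mol, and eight of ten lie between +1.0 kcal/mol and +6.3 kcal/mol: this step lies under the lower end of that span. A median move of +3.1 kcal/mol is less than the scatter around it: the allowance counts for more than the median; for a next step computed alike expect the barrier at ωB97M-V/def2-TZVP within 3.2 kcal/mol of its barrier at B3LYP-D3(BJ)/def2-SVP plus the class's median: the sum lay that near in eight of ten or more of the steps counted. With nothing added this step's barriers at B3LYP-D3(BJ)/def2-SVP and at ωB97M-V/def2-TZVP lie 0.7 kcal/mol apart; the class's median added gives a sum of 40.8 kcal/mol, 3.8 kcal/mol away: outside the allowance; for this one step adding the median widens the miss. The 78 steps counted include this step.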